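How far apart do two kinds of calculation put the barrier of this hydrogen shift, and what do I allow for on a next step of its kind?

Start with what sits on the reacting atoms in `C=[CH:9][C:8](N)=[C:5]=O>>C=[C:9]=[C:8](N)[CH:5]=O`: C8 bears an amino group, C9 bears a methylene end through a double bond, and C5 bears an oxygen. A class here gathers steps in which the same bonds change; in this step a carbon-hydrogen bond forms, a carbon-hydrogen bond breaks, a carbon-carbon single bond becomes a double bond and a carbon-carbon double bond becomes a single bond; its fellow members are steps that start from one molecule, from a public data set, recomputed here. For the class it counts which bonds change and which of them share an atom, nothing else in the molecule; no member has more than 8 non-hydrogen atoms.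

Now take the molecules one at a time. The reactant `C=[CH:9][C:8](N)=[C:5]=O` is a ketene: two double bonds in sequence join C8 to C5 and C5 to the oxygen, and C5 carries no hydrogen. C8 is joined to C9 by a single bond, so a vinyl group stands on the ketene carbon that holds the amino group. H9 is the one hydrogen on C9, the inner carbon of that vinyl group. C9 and C5 are both bonded to C8.

In the step, H9 passes from C9 to C5: C9-H9 breaks and C5-H9 forms. C8-C9 rises to a double bond, and C8-C5 drops to a single bond. At the saddle point the reacting atoms C9, C8, C5 and H9 form a ring of four atoms. The product `C=[C:9]=[C:8](N)[CH:5]=O` is new in two places: an allene runs from the methylene end through C9 to C8, and C5 now bears the former H9 as an aldehyde carbon.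

Both barriers are electronic energies in the gas phase, counted from the minimum at the reactant end of the path, on geometries from B3LYP-D3(BJ)/def2-SVP. At B3LYP/def2-SVP this step's barrier is 54.4 kcal/mol, at B3LYP-D3(BJ)/def2-SVP 54.8 kcal/mol: a move by +0.4 kcal/mol. That move has a median of -0.1 kcal/mol in its class (194 steps computed alike) and runs from -0.6 kcal/mol to +0.3 kcal/mol in eight of ten: this step lies over the upper end of that span. A small median move, -0.1 kcal/mol: the allowance is what to mind; what carries over to a next step computed alike is the barrier at B3LYP/def2-SVP plus the class's median, with an allowance of 0.5 kcal/mol, as an estimate of the barrier at B3LYP-D3(BJ)/def2-SVP: the sum lay that near in eight of ten or more of the steps counted. If nothing is added, this step's barrier at B3LYP/def2-SVP is 0.4 kcal/mol off the one at B3LYP-D3(BJ)/def2-SVP; the class's median added gives a sum of 54.3 kcal/mol, 0.5 kcal/mol away: within the allowance; on this step the median added makes the miss larger, not smaller; the allowance is the greater distance from the median to an end of the span, so a step past the end nearer the median may still lie within it. This step belongs to the 194 steps counted.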